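`COc1ccc([C:9]2=[CH:4][C:6](=[O:3])[C:1](=[O:5])[N:8]2C)cc1`

The bonds at stake are N8-C1 and C1-C6, which both break, and no new bond forms between atoms that start unbonded: `COc1ccc([C:9]2=[CH:4][C:6](=[O:3])[C:1](=[O:5])[N:8]2C)cc1>>COc1ccc(/[C:9]([CH:4]=[C:6]=[O:3])=[N:8]\C)cc1.[C-:1]#[O+:5]`. The step drawn here, read from left to right, is a loss of carbon monoxide from a pyrrole-2,3-dione to an imidoylketene.

The reactant is a five-membered ring of N8, C1, C6, C4 and C9. N8 is the ring nitrogen and carries a methyl group. C1 is bonded to N8 and C6 and holds O5 as a carbonyl oxygen. C6, right beside it, holds O3 as a second carbonyl oxygen, and its other ring neighbour is C4. C4 carries one hydrogen and is joined to C9 by a carbon-carbon double bond. C9 is bonded to N8 and carries a benzene ring with a methoxy group para to C9.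

Breaking both bonds at C1 takes C1 and O5 out of the ring as carbon monoxide, the second product. C1-O5 rises to a triple bond, and C1 ends up bonded to O5 alone, with a formal negative charge on C1 and a formal positive charge on O5. In the open-chain product, N8-C9 rises to a double bond, and N8 is now an imine nitrogen with two neighbours, C9 and the methyl carbon. C4-C9 drops to a single bond. C6-C4 rises to a double bond, and C4, C6 and O3 form the ketene end of the chain, with C6 bonded to just C4 and O3.

Barriers are told in electronic energy, at B3LYP-D3(BJ)/def2-SVP; no structure was relaxed in a solvent model: each such model acts on the gas-phase geometries as they are; barriers are heights above the reactant at its lowest located minimum. This step has a barrier of 51.6 kcal/mol in a conductor-like polarizable continuum model of acetonitrile and one of 53.2 kcal/mol in the SMD (solvation model based on density) continuum model of acetonitrile: a change of +1.6 kcal/mol. Looking at all 245 counted steps of this class, eight of ten shifts lie from +1.3 kcal/mol to +1.9 kcal/mol, around a median of +1.6 kcal/mol; this step, itself counted, lies within that span. With a further step of the class in view, the class's rule gives that step's barrier in the SMD model of acetonitrile as the one in the conductor-like model of acetonitrile plus 1.6 kcal/mol; the margin that goes with the estimate is 0.3 kcal/mol (so far does the span reach from its median); the margin tells how well the one model's barrier can stand in for the other's, nothing on either model's accuracy. For the step at hand, 51.6 kcal/mol plus 1.6 kcal/mol gives 53.2 kcal/mol, the very value computed in the SMD model of acetonitrile, to the tenth; the barrier in the conductor-like model of acetonitrile, left as it is, lies 1.6 kcal/mol from the value computed in the SMD model of acetonitrile.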